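`C[c:3]1[n:4][n:10][cH:7][n:1][n:8]1.CC[C:5]#[CH:9]`

What is the barrier of the step below, and in how many ways can that one saddle point be quoted? In the ring, C3 carries a methyl group and C7 a hydrogen. N4 and N8 flank C3, while N10 and N1 flank C7. In the alkyne, C5 carries an ethyl group and C9 a hydrogen. The step as drawn is `C[c:3]1[n:4][n:10][cH:7][n:1][n:8]1.CC[C:5]#[CH:9]>>CC[C:5]1=[CH:9][C@@H:7]2[N:10]=[N:4][C@@:3]1(C)[N:8]=[N:1]2`. C3-C5 forms and C7-C9 forms, so the two substituted carbons become neighbours. N8-N1 rises to a double bond, N4-N10 rises to a double bond, and C5-C9 drops from a triple to a double bond. As drawn, from left to right, this step is a Diels-Alder reaction of an azine with an alkyne.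

The forecaster reasoned that the ring with four nitrogens was strongly electron deficient. It judged the alkyne a mediocre partner. It expected the methyl group on C3 and the ethyl group on C5 to add a small cost at the transition state, since both would sit on one new bond. The alkyne would also have to bend its substituents to reach the forming ring. The forecaster concluded that the reactive ring would outweigh these costs only in part. For the reaction energy, the forecaster reasoned that two carbon-carbon sigma bonds would replace two pi bonds. It expected the ring to give up only weak stabilization and the bicyclic product to carry some cost, with a clearly favourable net result.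

Throughout, energies are given in electronic energy at ωB97M-V/def2-TZVP//B3LYP-D3(BJ)/def2-SVP in the gas phase and a barrier is counted from the separated molecules, unless something else is named. The calculation finds a barrier of 18.8 kcal/mol above the separated molecules, in electronic energy at ωB97M-V/def2-TZVP//B3LYP-D3(BJ)/def2-SVP in the gas phase. The blind forecast of 23.0 kcal/mol for the barrier in electronic energy above the separated molecules at ωB97M-V/def2-TZVP//B3LYP-D3(BJ)/def2-SVP in the gas phase was 4.2 kcal/mol too high.

The first correction is zero-point energy, which gives a barrier of 20.1 kcal/mol above the separated molecules, in electronic energy with zero-point energy at ωB97M-V/def2-TZVP//B3LYP-D3(BJ)/def2-SVP in the gas phase. Enthalpy gives a barrier of 19.3 kcal/mol above the separated molecules, in enthalpy at ωB97M-V/def2-TZVP//B3LYP-D3(BJ)/def2-SVP in the gas phase. The free energy of activation is the difference in Gibbs free energy between the saddle point and its starting point, the quantity that enters the rate constant. The harmonic treatment yields a barrier of 33.5 kcal/mol above the separated molecules, in free energy (harmonic, 1 atm) at ωB97M-V/def2-TZVP//B3LYP-D3(BJ)/def2-SVP in the gas phase. The low modes treated after Grimme yield a barrier of 33.6 kcal/mol above the separated molecules, in free energy (low modes after Grimme, 1 atm) at ωB97M-V/def2-TZVP//B3LYP-D3(BJ)/def2-SVP in the gas phase. Moving the standard state gives a barrier of 31.6 kcal/mol above the separated molecules, in free energy (harmonic, 1 M) at ωB97M-V/def2-TZVP//B3LYP-D3(BJ)/def2-SVP in the gas phase. With both changes the saddle point has a barrier of 31.7 kcal/mol above the separated molecules, in free energy (low modes after Grimme, 1 M) at ωB97M-V/def2-TZVP//B3LYP-D3(BJ)/def2-SVP in the gas phase.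

The same saddle point also has a barrier of 24.6 kcal/mol above the complex of the two partners, in electronic energy at ωB97M-V/def2-TZVP//B3LYP-D3(BJ)/def2-SVP in the gas phase. In free energy it has a barrier of 28.0 kcal/mol above the complex of the two partners, in free energy (harmonic, 1 atm) at ωB97M-V/def2-TZVP//B3LYP-D3(BJ)/def2-SVP in the gas phase.

The step has a reaction energy that comes to -33.5 kcal/mol between the minima at the two ends of the path, in electronic energy at ωB97M-V/def2-TZVP//B3LYP-D3(BJ)/def2-SVP in the gas phase. It also has a reaction energy that comes to -31.9 kcal/mol between the minima at the two ends of the path, in electronic energy at B3LYP-D3(BJ)/def2-SVP in the gas phase. It closes with a reaction energy that comes to -39.3 kcal/mol between the separate, relaxed molecules of the two sides, in electronic energy at ωB97M-V/def2-TZVP//B3LYP-D3(BJ)/def2-SVP in the gas phase. The blind forecast of -30.0 kcal/mol for the reaction energy in electronic energy between the separate, relaxed molecules of the two sides at ωB97M-V/def2-TZVP//B3LYP-D3(BJ)/def2-SVP in the gas phase was 9.3 kcal/mol too high.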